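Here is our molecule on the board: `O=C(C[S:8][c:4]1nn[n:1][n:7]1-[c:9]1[c:2]2[cH:5]cccc2cc[cH:3]1)Nc1ccccc1Cl`. We start at the far end, at the benzene ring that carries chlorine on the carbon beside its amide nitrogen. That nitrogen holds one hydrogen and joins a carbonyl carbon. From the carbonyl we step to a methylene, and from the methylene to S8, the thioether sulfur. S8 hangs on C4 of a tetrazole, an aromatic ring built from C4 and four nitrogens, among them N1 and N7. At N7 the path leaves the tetrazole and reaches C9 of a naphthalene, and there we stop, at N7-C9, the moving part.

What happens here is a rotation about the bond that joins two aromatic rings, through the flat form.

Both rings stay whole, and every bond stays in place, with start and end drawn alike. Both energies and geometries were produced by OrbMol v2, a neural network potential.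

Now we look at the neighbours of the axis. Of the four atoms beside the axis, C4 bears a sulfur substituent, N1 is bare, C2 belongs to a fused ring and C3 bears a hydrogen. We also mark H5, which sits on the carbon bonded to C2 in the second naphthalene ring.

The drawing leaves us with questions. Which atoms must pass each other as N7-C9 turns? How far does the twist travel? Which contacts are tightest on the two edges? Does the axis stretch, or does an angle give way? What does the passage cost, and where does the final form lie against the start?

Going through the plane brings C4 past C3 and N1 past C2.

The passage with C4 facing C2 was not computed.

The twist of one ring against the other goes from about 75° in the starting form to 1° at the top of the barrier and to about 70° in the final form, and the torsion C4-N7-C9-C2 measures -179° at the top of the barrier.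

The potential was trained to match ωB97M-V in def2-TZVPD.

We walk along the two edges of the aligned rings. On the edge where C4 faces C3, the closest contact at the top of the barrier is S8···H3 at 2.25 Å. On the edge where N1 faces C2, the closest contact at the top of the barrier is N1···H5 at 2.09 Å.

Then we check the frame around the axis. At the top of the barrier the angle N7-C9-C3 comes to 117°; it is 119° in the starting form and 119° in the final form. N7-C9 is 1.44 Å at the top of the barrier, against 1.43 Å in the starting form and 1.43 Å in the final form.

Barriers start from the starting form, in gas-phase electronic energy, unless said otherwise.

The board gives an 11.1 kcal/mol barrier in electronic energy and a free energy barrier of 11.1 kcal/mol at 298 K (low modes treated after Grimme).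

The barrier belongs to a single initial conformer.

We also write down a barrier of 9.0 kcal/mol in electronic energy for the way back. Counted from the start, the final form is 2.1 kcal/mol higher in electronic energy. In free energy at 298 K, end minus start is 1.2 kcal/mol.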